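In `[CH-:7]=[N+:2]=[CH2:4].N[CH:1]=O>>N[C:1](=O)[CH2:4][N:2]=[CH2:7]`, the reacting carbon C1 carries a carbonyl oxygen, an amino group and the hydrogen H1. A class here gathers steps in which the same bonds change; in this step a carbon-carbon bond forms, a carbon-hydrogen bond forms, a carbon-hydrogen bond breaks and a carbon-nitrogen double bond becomes a single bond; its fellow members are steps that start from two molecules, from a public data set, recomputed here. Membership goes by the changing bonds and by which of them share an atom, not by what else the molecules bear; the largest member has 9 non-hydrogen atoms. The molecule on the left is a chain of three heavy atoms, C7, N2 and C4, with a double bond on each side of the central nitrogen. N2 carries a formal positive charge. The two carbons of the chain differ as drawn: C7 carries a formal negative charge and one hydrogen, while C4 is an uncharged methylene end with two hydrogens. Apart from these hydrogens, neither carbon of the chain bears any group. The other molecule is formamide, whose carbonyl carbon is C1 and whose hydrogen on that carbon is H1. The C1-H1 bond breaks, and H1 passes to the negatively charged carbon as the new C7-H1 bond. In the same step, the new C4-C1 bond joins the methylene end of the chain to the carbonyl carbon, and C4-N2 drops to a single bond. The product is one neutral molecule: C1 now bears C4 in place of H1, C4 is a methylene group between C1 and N2, C7 is a methylene end with two hydrogens, and the formal charges on N2 and C7 are gone. Both barriers are electronic energies in the gas phase, counted from the separated molecules, on geometries from B3LYP-D3(BJ)/def2-SVP. This step's barrier is 27.2 kcal/mol at M06-2X/def2-TZVP and 25.8 kcal/mol at ωB97M-V/def2-TZVP: it moves by -1.4 kcal/mol. The 54 steps of its class computed alike show -1.4 kcal/mol in the median for that change, eight of ten between -2.1 kcal/mol and -0.5 kcal/mol: this step lies inside that span. The barrier at ωB97M-V/def2-TZVP of a next step computed alike is estimated by its barrier at M06-2X/def2-TZVP with the class's median added, give or take 0.9 kcal/mol: it held in eight of ten or more of these steps. With nothing added this step's barriers at M06-2X/def2-TZVP and at ωB97M-V/def2-TZVP lie 1.4 kcal/mol apart; once the median is added the distance is 0.0 kcal/mol (the sum: 25.8 kcal/mol): within the allowance. This step is one of the 54 steps counted.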